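`C[C:6](=[O:8])/[CH:7]=[CH:1]\[O:3][CH:9]=O>>C/[C:6]([O:8][CH:9]=O)=[CH:7]/[CH:1]=[O:3]`

`COc1ccc([C:9](=O)[O:3]/[CH:1]=[CH:7]\[C:6](C)=[O:8])cc1>>COc1ccc([C:9](=O)[O:8]/[C:6](C)=[CH:7]\[CH:1]=[O:3])cc1`

Read from left to right, both reactions drawn here are of one class: each is a 1,5-shift of an acyl group between the two oxygens of an enol ester of a 1,3-dicarbonyl compound.

Same in both: the backbone. It is a four-carbon chain, starting with a methyl group on C6, where O8 sits as a ketone oxygen. C6 is joined to C7, C7 is double-bonded to C1, and C1 carries O3, the ester oxygen that links to the acyl carbon C9. Read along O3, C1, C7, C6, O8: a chain of five atoms with an oxygen at each end, and C9 hanging on O3.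

In both reactions O8-C9 forms and O3-C9 breaks, and the acyl group ends up at the other end of that chain. Along the chain, C6-C7 rises to a double bond, C1-O3 rises to a double bond, O8-C6 drops to a single bond and C7-C1 drops to a single bond.

The one changed group sits directly on C9, a reacting atom. In the hydrogen member C9 carries a hydrogen, and the acyl group is a formyl group. In the 4-methoxyphenyl member C9 carries a benzene ring, with the methoxy group para to the point of attachment.

The products are enol esters again. C1 is now an aldehyde carbon with O3 as its carbonyl oxygen. C6 carries the methyl group and O8, and O8 carries the acyl group, with whichever group C9 brought along.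

Every barrier below is an electronic energy in the gas phase; both levels use one set of geometries, optimised at B3LYP-D3(BJ)/def2-SVP; a gap is called only where it is larger than 1.0 kcal/mol; both members' barriers are counted from the reactant at its lowest located minimum.

At B3LYP-D3(BJ)/def2-SVP, the hydrogen member has a barrier of 14.5 kcal/mol and the 4-methoxyphenyl member one of 20.4 kcal/mol; between the two lies a gap of 5.9 kcal/mol, the hydrogen member being the lower.

At ωB97M-V/def2-TZVP the calculation gives 15.9 kcal/mol for the hydrogen member and 21.7 kcal/mol for the 4-methoxyphenyl member; the gap is 5.8 kcal/mol, and the lower barrier is the hydrogen member's.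

With the change of level the hydrogen member's barrier moves by +1.4 kcal/mol and the 4-methoxyphenyl member's by +1.3 kcal/mol; with its sign, as the 4-methoxyphenyl member's barrier less the hydrogen member's, the gap reads +5.9 kcal/mol and then +5.8 kcal/mol: a move of 0.1 kcal/mol.

For the 311 pairs counted in this class, which 235 reactions make up, the sizes of the moves have these medians: 1.9 kcal/mol for a barrier, 0.4 kcal/mol for a gap; for eight of ten gaps the move is 0.8 kcal/mol or less; of the 175 pairs whose gap is called at B3LYP-D3(BJ)/def2-SVP, the order at ωB97M-V/def2-TZVP is the same in 146, the reverse in none and too close to call in 29; this pair is one of those counted.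

When a further pair of the class is taken up, the gap at B3LYP-D3(BJ)/def2-SVP stands for the gap at ωB97M-V/def2-TZVP, give or take 0.8 kcal/mol in eight cases of ten; a single barrier is another matter: its median move, 1.9 kcal/mol, is at least twice the gap's, 0.4 kcal/mol; what is counted is what the change of level does to a pair's gap, not the error of either level.

Here the gap moves by 0.1 kcal/mol, which is within the allowance of 0.8 kcal/mol; and the order stands: the lower barrier is the hydrogen member's at B3LYP-D3(BJ)/def2-SVP and at ωB97M-V/def2-TZVP.

How often such an estimate holds was counted on some computed cases of the class; for further cases it may hold less often.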